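`COC(=O)[C:11]1=[C:7](C=O)[C@@H:6]2[CH:2]=[CH:3][C@H:8]1[CH2:10][CH2:1]2`

The ester group on C11 sits next to the reacting bridgehead carbon C8, and the aldehyde group on C7 sits next to the other reacting bridgehead carbon, C6, in this step: `COC(=O)[C:11]1=[C:7](C=O)[C@@H:6]2[CH:2]=[CH:3][C@H:8]1[CH2:10][CH2:1]2>>COC(=O)[c:11]1[c:7](C=O)[cH:6][cH:2][cH:3][cH:8]1.[CH2:10]=[CH2:1]`. The step drawn here, read from left to right, is a retro-Diels-Alder loss of an alkene from a bicyclooctadiene to an arene. In the reactant, C6 and C8 each bear one hydrogen and are joined by three two-carbon bridges. One bridge is the double bond between C7 and C11, which carries both substituents. Another is the double bond between C2 and C3, where each carbon bears one hydrogen. The third is the saturated bridge of C1 and C10, two methylene carbons. Two bonds break: C6-C1 and C8-C10. The saturated bridge leaves as ethene, `[CH2:10]=[CH2:1]`, and C10-C1 rises to a double bond. New in the other product, `COC(=O)c1ccccc1C=O`, is a six-membered arene ring, built from the two bridgeheads and the two unsaturated bridges, with the ester and aldehyde groups on neighbouring ring carbons. Barriers from the reactant at its lowest located minimum, in electronic energy, in the gas phase, on geometries optimised at B3LYP-D3(BJ)/def2-SVP. At B3LYP/def2-SVP this step's barrier is 31.0 kcal/mol, at B3LYP-D3(BJ)/def2-SVP 29.6 kcal/mol: a move by -1.4 kcal/mol. Of its class 124 steps are computed alike: for them that move has a median of -1.1 kcal/mol, and eight of ten lie between -1.5 kcal/mol and -0.8 kcal/mol: this step lies inside that span. Take the barrier at B3LYP/def2-SVP of a next step computed alike and add the median of its class; the barrier at B3LYP-D3(BJ)/def2-SVP should lie within 0.4 kcal/mol of that: it held in eight of ten or more of these steps. This step's own barriers, 31.0 kcal/mol at B3LYP/def2-SVP and 29.6 kcal/mol at B3LYP-D3(BJ)/def2-SVP, differ by 1.4 kcal/mol; the class's median added gives a sum of 29.9 kcal/mol, 0.3 kcal/mol away: within the allowance. This step belongs to the 124 steps counted.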